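Start with the groups on the reacting atoms in the reaction as drawn: `C[C:5](C#N)=[N+:1]=[N-:4].N#C[C:6]#[CH:8]>>C[C@:5]1(C#N)[N:1]=[N:4][CH:8]=[C:6]1C#N`. In the molecule `C[C:5](C#N)=[N+:1]=[N-:4]`, the carbon C5 carries a methyl group and a cyano group, and a double bond joins it to N1. N1 bears a formal plus charge, and N4, at the end of the chain, bears a formal minus charge. In the molecule `[CH:8]#[C:6]C#N`, two carbons react. C6 carries a cyano group, C8 carries a hydrogen, and C6-C8 is the triple bond of this molecule. Each molecule therefore brings one cyano group directly onto a reacting carbon, and the methyl group stands on C5 alone.

The step drawn here, read from left to right, is a 1,3-dipolar cycloaddition of a diazo compound to an alkyne.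

Now the bonds, with the labelled atoms in hand. Two bonds form. C5-C6 forms between the carbon bearing the methyl and cyano groups and the carbon bearing the other cyano group. N4-C8 forms between the end nitrogen and the carbon bearing the hydrogen. C5-N1 drops to a single bond. C6-C8 drops to a double bond. N1-N4 is drawn as a double bond on both sides of the arrow. The methyl group and both cyano groups are drawn the same on both sides as well.

The product, `C[C@:5]1(C#N)[N:1]=[N:4][CH:8]=[C:6]1C#N`, is a ring of five atoms, and going round it one meets C5, N1, N4, C8 and C6. C5 now has four single bonds: to the methyl group, to the cyano group, to N1 and to C6. C8 keeps its hydrogen, C6 keeps its cyano group, and the double bond between these two carbons lies in the ring. The formal charges of the starting molecule are gone from the drawing. At the saddle point, the reacting atoms form a ring of five atoms. In the calculation, a path runs from that saddle point down to both ends.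

How far a bond has come means the share that it has made of its change in Wiberg bond order between the path's two ends; energies are electronic, at B3LYP-D3(BJ)/def2-SVP, in the gas phase, counted from the complex of the two partners. The barrier comes to 16.9 kcal/mol, the reaction energy to -40.1 kcal/mol. The saddle point in numbers: C5-C6 2.32 Å (bond order 0.25) and N4-C8 2.14 Å (bond order 0.33). There the two forming bonds have come 28% of their way on the mean; in its class, 233 steps computed alike, the median is 27% and eight of ten lie between 23% and 30%: this step lies inside that span. Cut in two at their median reaction energy, -44.0 kcal/mol, these steps part so: the more downhill half has its saddle points at a median of 25%, the other half at 28%: in this class the bonds have come less far at the saddle points of the more downhill steps; this step is of the less downhill half. Three classes, computed alike and ordered by their median reaction energies, each with that median and, behind it, the median of how far the bonds have come at its saddle points: this step's own class, 233 steps: -44.0 kcal/mol, 27%; 434 steps of the kind a 1,3-dipolar cycloaddition of an azide to an alkene: -21.0 kcal/mol, 35%; 152 steps of the kind a [1,5]-sigmatropic shift of a silyl group around a cyclopentadiene ring: +1.4 kcal/mol, 51%. Within 4 points of the median of this step's class: there lie eight of ten or more of its steps, and so much a next step of the class has to allow for; less far the more downhill that next step is. For steps of this kind the more reliable ωB97M-V/def2-TZVP puts the reaction energy about 5 kcal/mol lower than B3LYP-D3(BJ)/def2-SVP does, which would make it about -45 kcal/mol for this step. At ωB97M-V/def2-TZVP the median reaction energy for this step's class would be about -49 kcal/mol in place of -44.0 kcal/mol.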